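`[BH3-:7][NH3+:9].COC(=O)c1ccc([N:3]=[CH2:5])cc1>>[BH2:7][NH2:9].COC(=O)c1ccc([NH:3][CH3:5])cc1`

`[BH3-:7][NH3+:9].N#CC[N:3]=[CH2:5]>>[BH2:7][NH2:9].N#CC[NH:3][CH3:5]`

The pair shown is made of two reactions of a single class: from left to right as drawn, a transfer of two hydrogens from an amine borane to an imine each time.

The same amine borane stands on the left-hand side of both reactions, with boron B7 joined to nitrogen N9, and the same small boron-nitrogen molecule stands on the right-hand side. Next to the amine borane on the left is an imine, whose methylene carbon C5 is double-bonded to N3. Next to the boron-nitrogen molecule on the right is a secondary amine. The bond changes are the same for the 4-(methoxycarbonyl)phenyl member and the cyanomethyl member. H9-N3 forms and H7-C5 forms, so the right-hand side has two bonds that the left-hand side lacks. H9-N9 breaks and B7-H7 breaks, so two bonds are gone. C5-N3 drops to a single bond.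

The one group that changes is the group on N3, and it stands there on both sides of the arrow. In the 4-(methoxycarbonyl)phenyl member, a ring carbon of a benzene ring is bonded to N3, and the ester group sits further off, at the para position. In the cyanomethyl member, a methylene carbon is bonded to N3, and the cyano group sits on that carbon, one atom further off.

For both members the reaction energy is taken between the separate, relaxed molecules of the two sides, right-hand side less left-hand side; which member has the lower, that is the more negative, reaction energy is said only for differences above 1.0 kcal/mol; structures are not part of the comparison: reactants and products are those optimised at B3LYP-D3(BJ)/def2-SVP for both levels; neither the kind of energy nor the medium changes: each number is an electronic reaction energy in the gas phase.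

The 4-(methoxycarbonyl)phenyl member has a reaction energy of -37.7 kcal/mol at B3LYP/def2-SVP, the cyanomethyl member one of -35.0 kcal/mol, so that the 4-(methoxycarbonyl)phenyl member lies 2.7 kcal/mol lower.

Taken at B3LYP-D3(BJ)/def2-SVP, the reaction energy is -37.7 kcal/mol in the 4-(methoxycarbonyl)phenyl member's case and -35.3 kcal/mol in the cyanomethyl member's: a difference of 2.4 kcal/mol, and the 4-(methoxycarbonyl)phenyl member lies lower.

On paper, the cyanomethyl member's reaction forwards and the 4-(methoxycarbonyl)phenyl member's backwards add up to an exchange, whose energy is the cyanomethyl member's reaction energy less the 4-(methoxycarbonyl)phenyl member's.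

Putting B3LYP-D3(BJ)/def2-SVP in place of B3LYP/def2-SVP shifts the 4-(methoxycarbonyl)phenyl member's reaction energy by 0.0 kcal/mol and the cyanomethyl member's by -0.3 kcal/mol; the difference was +2.7 kcal/mol and becomes +2.4 kcal/mol: a change of 0.3 kcal/mol.

Within the class (151 counted pairs from 125 reactions), one reaction energy shifts by 0.3 kcal/mol and a pair's difference by 0.2 kcal/mol (median sizes); in eight pairs out of ten the difference changes by 0.7 kcal/mol at most; a lower member is named at B3LYP/def2-SVP in 97 pairs; at B3LYP-D3(BJ)/def2-SVP that member stays lower in 89, gives way in none, and the call is too close in 8; this pair is part of that count.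

If the pair is a new one of this class, the difference at B3LYP/def2-SVP serves as the estimate at B3LYP-D3(BJ)/def2-SVP, to within 0.7 kcal/mol eight times out of ten; in 89 of the 97 ranked pairs the lower member stays the same; single reaction energies are shifted more, but less than twice as much: 0.3 kcal/mol against 0.2 kcal/mol in the median; the counts compare one setting with the other and give no verdict on either level.

In this pair the difference changes by 0.3 kcal/mol, within the rule's 0.7 kcal/mol; and the 4-(methoxycarbonyl)phenyl member keeps the lower reaction energy from B3LYP/def2-SVP to B3LYP-D3(BJ)/def2-SVP.

How often such an estimate holds was counted on some computed cases of the class; for further cases it may hold less often.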